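`[CH2:1]=[N+:6]=[N-:2].CC[C:7]#[C:5]C(=O)OC`

Which groups sit on the reacting atoms? On the alkyne, C5 carries the methyl ester group and C7 carries an ethyl group, as the reaction shows: `[CH2:1]=[N+:6]=[N-:2].CC[C:7]#[C:5]C(=O)OC>>CC[C:7]1=[C:5](C(=O)OC)[N:2]=[N:6][CH2:1]1`. On diazomethane, C1 is a methylene end with two hydrogens, N6 is the central nitrogen with the formal positive charge, and N2 is the terminal nitrogen with the formal negative charge and no substituent.

Which atoms meet? The two ends of the three-atom chain, C1 and N2, meet the two carbons of the alkyne. C1 is joined to C7, the carbon with the ethyl group. N2 is joined to C5, the carbon with the ester group. C1-C7 and N2-C5 are the two bonds that form, and they form in the same step.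

What becomes of the bonds already present? C1-N6 drops to a single bond. C7-C5 drops to a double bond. N6-N2 is drawn double on both sides of the arrow. No hydrogen moves, and the drawn product carries no formal charges.

What does the product look like? It is a five-membered ring, read round as C1, C7, C5, N2 and N6. The ring holds two double bonds, C7-C5 and N6-N2. C1 keeps both hydrogens and stands between N6 and C7. The ethyl group stays on C7, and the ester group stays on C5, next to N2.

What shape does the step pass through? At the saddle point the reacting atoms form a ring of five atoms: C1, N6, N2, C5 and C7.

How high is the pass between the complex of the two partners and the product?

Each number in a solvent rests on single points at the gas-phase geometries, in electronic energy at B3LYP-D3(BJ)/def2-SVP, and is set against the gas phase; the barrier is counted from the complex of the two partners; up to 0.5 kcal/mol counts as about the same. The calculation finds a barrier of 15.7 kcal/mol in the gas phase for this ring closure. For acetonitrile, the conductor-like model lowers the barrier by 2.3 kcal/mol; SMD lowers it by 2.2 kcal/mol. For toluene, the conductor-like model lowers the barrier by 1.1 kcal/mol; SMD lowers it by 0.8 kcal/mol. Of the two solvents in the conductor-like model, acetonitrile gives the lower barrier, by 1.2 kcal/mol.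

What happens at the atoms themselves? By charge is meant the IAO charge. The labelled atoms are, as drawn, C1, N6 and N2 of diazomethane and C7 and C5 of the alkyne; at them C1-C7 and N2-C5 form, C1-N6 drops to a single bond and C7-C5 drops to a double bond. At the transition state the labelled atoms bear 0.26 e less charge, signs aside, than at the reactant end of the path. Of every 100 steps computed alike whose labelled atoms bear over 0.10 e less charge, signs aside, at the transition state, acetonitrile in the conductor-like model lowers the barrier in 31, leaves it about the same in 36 and raises it in 33: this step is one of the 31 with the lower barrier; in SMD acetonitrile lowers this step's barrier.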